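Question: how does the ring of `Cc1nc(N)c(C)n1C` contract to give `C/N=C(\C)C1(N)N=C1C`, where on the path does the transition state lie, and do the two main bond changes come in one order or the other?

Start at the reactant end, with every bond still as drawn. With labels the reactant is `C[c:4]1[n:7][c:3](N)[c:5](C)[n:2]1C`. It holds one ring of five atoms: N2, C4, N7, C3 and C5. N2 carries a methyl group and is bonded to both C4 and C5. C4 and C5 each carry a methyl group, and C3 carries the amino group. C3 and C4 have no bond to each other; both are joined to N7, which stands between them.

The product, `C[C:4]1=[N:7][C:3]1(N)/[C:5](C)=[N:2]/C`, has a ring of three atoms, made of C3, C4 and N7. To get there, C3-C4 forms and N2-C4 breaks. In the drawn product C4-N7 is a double bond inside the small ring, C3-N7 is a single bond, C3-C5 is a single bond that links the small ring to the side chain, and N2-C5 is a double bond in that chain. The reacting atoms at the transition state form a ring of four atoms.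

Three things are open. How far has each of the two main bonds come at given points of the path? Which of them changes first? How high is the barrier?

Two conventions come before the numbers: the bond orders are of Wiberg's kind, in the IAO basis, and energies are given in electronic energy at B3LYP-D3(BJ)/def2-SVP in the gas phase, unless something else is named, and a barrier is counted from the minimum at the reactant end of the path.

Look now at the ring bond from N2 to C4 and at the gap between C3 and C4, at a point in the opening part of the stretch: 24% into the stretch of the path in which the bonds change, the electronic energy at B3LYP-D3(BJ)/def2-SVP in the gas phase stands at 59.2 kcal/mol above the minimum at the reactant end of the path; C3-C4 is 2.16 Å long (bond order 0.06), N2-C4 is 1.80 Å long (0.82).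

What is the sequence of the two changes? The calculation finds that along the path C3-C4 lags behind N2-C4. In detail, N2-C4 is half changed at 37% of the stretch of the path in which the bonds change, while C3-C4 is half changed at 71% of that stretch.

Where does the top of the path stand among these marks? In the computed profile the transition state lies at 65% of that stretch.

The next thing to look at is the product end, where the small ring and the open chain can be inspected side by side: 98% into the stretch of the path in which the bonds change, the electronic energy at B3LYP-D3(BJ)/def2-SVP in the gas phase stands at 73.8 kcal/mol above the minimum at the reactant end of the path; C3-C4 is 1.51 Å long (bond order 0.89), N2-C4 is 2.35 Å long (0.07).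

There remains the height of the climb. For the path itself the result is a barrier of 99.7 kcal/mol in electronic energy above the minimum at the reactant end of the path at B3LYP-D3(BJ)/def2-SVP in the gas phase. A single-point energy on the same geometries yields a barrier of 99.9 kcal/mol in electronic energy above the minimum at the reactant end of the path at ωB97M-V/def2-TZVP//B3LYP-D3(BJ)/def2-SVP in the gas phase.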